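`Fc1c(F)c(F)c(N2CC[C:9](=[O+:2][O-:1])CC2)c(F)c1F`

Which bonds among C9, O1 and O2 have to be made and broken in `Fc1c(F)c(F)c(N2CC[C:9](=[O+:2][O-:1])CC2)c(F)c1F>>Fc1c(F)c(F)c(N2CC[C:9]3(CC2)[O:1][O:2]3)c(F)c1F`? The step drawn here, read from left to right, is a closure of a carbonyl oxide to a dioxirane.

C9-O1 is new on the product side, and it closes a ring. C9-O2 drops to a single bond. No bond between the labelled atoms is gone.

What is the molecule on the left? Its core is a six-membered ring of one nitrogen and five carbons. The nitrogen bears a pentafluorophenyl group, a benzene ring with fluorine on each of its five remaining carbons. Two methylene groups lie between the nitrogen and C9 along each path round the ring. Outside the ring, C9 has a double bond to O2, and O2 is bonded to the terminal atom O1. O2 carries a formal positive charge and O1 a formal negative charge.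

What is the molecule on the right? C9, O1 and O2 form a three-membered ring, and the molecule has no formal charges. C9 is a member of both rings, the three-membered one and the six-membered one.

What sits at the reacting atoms? On the left, C9 has three neighbours: two ring methylene carbons and O2. On the right it has four, with O1 as the new one, and it bears no hydrogen on either side. O1 has O2 as its sole partner on the left, and C9 and O2 as partners on the right.

The energies are electronic, in the gas phase; a reaction energy is the difference between the reactant and the product, each at its lowest located minimum; the two levels differ in how the energy is computed, not in the structures: the geometries are those of B3LYP-D3(BJ)/def2-SVP.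

From B3LYP-D3(BJ)/def2-SVP to ωB97M-V/def2-TZVP this step's reaction energy goes from -21.2 kcal/mol to -26.2 kcal/mol, a shift of -5.0 kcal/mol.

In this class, with 32 steps counted, the shift has a median of -4.6 kcal/mol, eight of ten from -5.9 kcal/mol to -3.8 kcal/mol; this step is among those counted and lies inside that span.

Given a further step of the class, the estimate of the reaction energy at ωB97M-V/def2-TZVP is the value at B3LYP-D3(BJ)/def2-SVP less 4.6 kcal/mol, usually to within 1.3 kcal/mol, that span's farthest reach from its median; that margin is on the change of level alone.

Applied to this step, the rule turns -21.2 kcal/mol into -25.8 kcal/mol (less 4.6 kcal/mol); at ωB97M-V/def2-TZVP the calculation gives -26.2 kcal/mol, a gap of 0.4 kcal/mol, inside the margin; without the median shift the two values lie 5.0 kcal/mol apart.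

How often such an estimate holds was counted on some computed cases of the class; for further cases it may hold less often.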